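`CC[C:1]#[N+:7][S-:4].COC[C:5]#[N:3]`

Let us put up the two bonds we have to make, C1-N3 and S4-C5, and the molecules that carry them: `CC[C:1]#[N+:7][S-:4].COC[C:5]#[N:3]>>CC[c:1]1[n:7][s:4][c:5](COC)[n:3]1`. On the left we have two separate molecules. In the sulfur-bearing one, an ethyl group stands on C1, C1 is triply bonded to N7, and N7 is joined to S4; N7 bears a formal positive charge and S4 a formal negative one. In its partner, a methoxymethyl group stands on C5, and C5 is triply bonded to N3. No pair of bonded atoms has to come apart here: the triple bonds C1-N7 and N3-C5 give up their drawn form, and both pairs of atoms stay joined in the new ring. Follow the atoms around on the right and we go from C1 to N7, to S4, to C5, to N3 and back to C1, so the product has a ring of five atoms.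

The step drawn here, read from left to right, is a 1,3-dipolar cycloaddition of a nitrile sulfide to a cyano group.

Now, what does this step cost? The saddle point and the minima on both sides were optimised at B3LYP-D3(BJ)/def2-SVP, and every other level here is a single point on those geometries. That leaves three questions on the board. How high is the barrier at the geometry's own level? What do the other two levels give on these structures? And how far does each of them differ from the geometry's own level?

The setting, unless another is named: electronic energy, B3LYP-D3(BJ)/def2-SVP, the gas phase, with a barrier measured from the separated molecules. Starting there, the calculation gives a barrier of 0.0 kcal/mol at B3LYP-D3(BJ)/def2-SVP in the gas phase, in electronic energy, above the separated molecules. Across the whole step we write down a reaction energy of -53.9 kcal/mol at B3LYP-D3(BJ)/def2-SVP in the gas phase, in electronic energy, between the separate, relaxed molecules of the two sides.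

Now the single points, one level at a time. On those structures the next level has a barrier of 3.8 kcal/mol at ωB97M-V/def2-TZVP//B3LYP-D3(BJ)/def2-SVP in the gas phase, in electronic energy, above the separated molecules. From B3LYP-D3(BJ)/def2-SVP to ωB97M-V/def2-TZVP//B3LYP-D3(BJ)/def2-SVP the barrier, counted from the separated molecules, rises by 3.8 kcal/mol; both barriers are in electronic energy in the gas phase. Its value for the whole step is a reaction energy of -57.8 kcal/mol at ωB97M-V/def2-TZVP//B3LYP-D3(BJ)/def2-SVP in the gas phase, in electronic energy, between the separate, relaxed molecules of the two sides.

We turn to the remaining level. Here the saddle point carries a barrier of 6.6 kcal/mol at ωB97X-D/def2-TZVP//B3LYP-D3(BJ)/def2-SVP in the gas phase, in electronic energy, above the separated molecules. From B3LYP-D3(BJ)/def2-SVP to ωB97X-D/def2-TZVP//B3LYP-D3(BJ)/def2-SVP the barrier, counted from the separated molecules, rises by 6.6 kcal/mol; both barriers are in electronic energy in the gas phase. The whole step here comes to a reaction energy of -55.8 kcal/mol at ωB97X-D/def2-TZVP//B3LYP-D3(BJ)/def2-SVP in the gas phase, in electronic energy, between the separate, relaxed molecules of the two sides.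

One question remains, and it takes us back to the geometry's own level. The barrier can also be counted from the complex of the two partners: how high is it from there? The optimised structures give a barrier of 10.7 kcal/mol at B3LYP-D3(BJ)/def2-SVP in the gas phase, in electronic energy, above the complex of the two partners. Counted from the complex of the two partners the barrier in electronic energy at B3LYP-D3(BJ)/def2-SVP in the gas phase is 10.7 kcal/mol higher than counted from the separated molecules. The depth of the complex is no sharp number here: in a double-zeta basis close partners borrow each other's basis functions, and that lowers both the complex and the transition state by a few kcal/mol against the separated molecules.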